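`C[C:5](=[CH2:1])[CH-:8][N+:2]#[C:6]C1OCCO1>>C[C:5]1=[CH:8][N:2]=[C:6](C2OCCO2)[CH2:1]1`

`COC(=O)c1ccc([C:6]#[N+:2][CH-:8][C:5](C)=[CH2:1])cc1>>COC(=O)c1ccc([C:6]2=[N:2][CH:8]=[C:5](C)[CH2:1]2)cc1`

The two reactions shown share their class: either one, taken from left to right as drawn, is a 1,5-electrocyclisation of a C-vinyl nitrile ylide.

One thing separates the two members: the group on C6. In the 1,3-dioxolan-2-yl member it is a saturated ring with two oxygens, bonded to C6 through the ring carbon that lies between those oxygens. In the 4-(methoxycarbonyl)phenyl member it is a benzene ring bonded to C6 through one ring carbon, with the ester group on the ring carbon para to that one.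

Left-hand side, both members: an open chain. C1 is a methylene end double-bonded to C5, C5 bears a methyl group and is joined to C8, C8 is joined to N2, and N2 is triple-bonded to C6. C8 carries a formal negative charge, N2 a formal positive one.

Right-hand side, both members: a neutral five-membered ring holding one nitrogen. One new bond closes the ring: C6-C1 forms. C5-C1 drops to a single bond. C8-C5 rises to a double bond. C6-N2 is drawn triple on the left and double on the right. The formal charges on C8 and N2 are gone.

The changed group stands on C6 on both sides, directly on one end of the new bond. Its oxygens, and the ester group, belong to no bond that changes.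

Structures are not part of the comparison: reactants and products are those optimised at B3LYP-D3(BJ)/def2-SVP for both levels; right-hand side less left-hand side, taken between the reactant and the product, each at its lowest located minimum: that is either member's reaction energy; which member has the lower, that is the more negative, reaction energy is said only for differences above 1.0 kcal/mol; what is compared throughout is the electronic reaction energy in the gas phase. At B3LYP/def2-SVP, -38.1 kcal/mol is computed as the reaction energy of the 1,3-dioxolan-2-yl member, -42.3 kcal/mol as that of the 4-(methoxycarbonyl)phenyl member; the difference comes to 4.2 kcal/mol, and the lower value belongs to the 4-(methoxycarbonyl)phenyl member. At B3LYP-D3(BJ)/def2-SVP the 1,3-dioxolan-2-yl member shows a reaction energy of -39.3 kcal/mol, the 4-(methoxycarbonyl)phenyl member one of -43.3 kcal/mol, so that the 4-(methoxycarbonyl)phenyl member lies 4.0 kcal/mol lower. Subtracting the 1,3-dioxolan-2-yl member's reaction energy from the 4-(methoxycarbonyl)phenyl member's gives the energy of a formal exchange: the 4-(methoxycarbonyl)phenyl member's reaction forwards, the 1,3-dioxolan-2-yl member's backwards. As the level changes, the 1,3-dioxolan-2-yl member's reaction energy shifts by -1.2 kcal/mol, the 4-(methoxycarbonyl)phenyl member's by -1.0 kcal/mol; the difference was -4.2 kcal/mol and becomes -4.0 kcal/mol: a change of 0.2 kcal/mol. From 98 reactions of this class 112 pairs were formed and counted: the median sizes are 0.9 kcal/mol for the shift of a reaction energy and 0.5 kcal/mol for the change of a difference; in eight pairs out of ten the change stays at 1.0 kcal/mol or less; of 85 pairs with a lower member at B3LYP/def2-SVP, that member is still the lower at B3LYP-D3(BJ)/def2-SVP in 77, the other one in none, and the call is too close in 8; this pair is part of that count. Looking ahead to the next pair of this class, the difference at B3LYP-D3(BJ)/def2-SVP can be put equal to the one at B3LYP/def2-SVP, a rule that is off by 1.0 kcal/mol or less eight times out of ten; of the 85 ranked pairs the ranking survives in 77; the 0.5 kcal/mol of a difference compares with 0.9 kcal/mol for a reaction energy on its own: larger, though not double; whether either level is right in itself, these counts do not say. This pair's own difference changes by 0.2 kcal/mol between the two settings, within the rule's 1.0 kcal/mol; the ranking is the same both times: the 4-(methoxycarbonyl)phenyl member lies lower at B3LYP/def2-SVP and at B3LYP-D3(BJ)/def2-SVP.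

How often such an estimate holds was counted on some computed cases of the class; for further cases it may hold less often.

B3LYP-D3(BJ)/def2-SVP puts the reaction energies too high: on the same geometries ωB97M-V/def2-TZVP gives -47.4 kcal/mol for the 1,3-dioxolan-2-yl member and -51.0 kcal/mol for the 4-(methoxycarbonyl)phenyl member.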